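Which bonds have to be made, and which have to be broken, in `C/[N:5]=[N+:8](\C)[N-:3]C(=O)C(F)(F)F.C1CC1[CH:7]=[CH2:6]>>C[N:5]1[N:8](C)[N:3](C(=O)C(F)(F)F)[C@H:7](C2CC2)[CH2:6]1`? As drawn, from left to right, this step is a 1,3-dipolar cycloaddition of an azimine to an alkene. Two bonds form: N5-C6 and N3-C7. Does any atom leave its partner? No, the drawing has none that does. What is lost is multiple bonding: N5-N8 drops to a single bond, and C6-C7 drops to a single bond.

Now take the molecules one at a time. What does the azimine `C/[N:5]=[N+:8](\C)[N-:3]C(=O)C(F)(F)F` look like? It is a chain of three nitrogens, N5, N8 and N3. N5 carries a methyl group and is double-bonded to N8. N8 carries the second methyl group and the formal positive charge. N3 is joined to N8, carries the formal negative charge and bears a trifluoroacetyl group, with the carbonyl carbon bonded directly to N3.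

And the alkene `[CH2:6]=[CH:7]C1CC1`? C6 is its methylene end. C7 bears one hydrogen and a cyclopropyl group, a three-membered carbon ring.

What do you get in the product `C[N:5]1[CH2:6][C@@H:7](C2CC2)[N:3](C(=O)C(F)(F)F)[N:8]1C`? You get a five-membered ring of three nitrogens and two carbons. All three nitrogens are neutral as drawn, and each has three single bonds. C7 is now a stereocentre, carrying its hydrogen, the cyclopropyl group, N3 and C6, and the drawing gives it one configuration.

No structure was relaxed in a solvent model: each such model acts on the gas-phase geometries as they are; a barrier is counted from the separated molecules; the level is B3LYP-D3(BJ)/def2-SVP throughout, and the kind of energy is electronic. This step's barrier is 4.0 kcal/mol in the gas phase and 6.9 kcal/mol in a conductor-like polarizable continuum model of toluene: the change of medium shifts the barrier by +2.9 kcal/mol. Among the steps counted for the class, 203 in all, a median shift of +2.3 kcal/mol is found, and a span of +1.0 kcal/mol to +3.5 kcal/mol for eight of ten; this step is one of the counted; it lies within that span. With a further step of the class in view, the barrier in the conductor-like model of toluene is estimated as the one in the gas phase plus 2.3 kcal/mol, plus or minus 1.3 kcal/mol, the farthest that the span runs from its median; the margin is as wide as the shift scatters in the class and says nothing of a model's accuracy; the margin of this class is larger than half of its median shift (1.3 kcal/mol against 2.3 kcal/mol): in eight of ten counted steps the barrier shifts the same way, by +1.0 kcal/mol at one end and +3.5 kcal/mol at the other. Carried out on this step, the rule gives 4.0 kcal/mol plus 2.3 kcal/mol, that is 6.3 kcal/mol; the calculation in the conductor-like model of toluene gives 6.9 kcal/mol, and that leaves 0.6 kcal/mol, inside the margin; without the 2.3 kcal/mol of the rule the gap is 2.9 kcal/mol. With the geometries unchanged, a better level, ωB97M-V/def2-TZVP, gives this step a gas-phase barrier of 11.1 kcal/mol.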